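Start with what sits on the reacting atoms. In the reactant `C=C[CH2:7][C:3](=[C:9]=N)[NH2:5]` the carbon C3 carries three things: the amino nitrogen N5, the allyl methylene C7, and a double bond to C9. C9 is the middle carbon of a cumulated unit and is doubly bonded on its other side to an imine nitrogen that bears one hydrogen. C7 is the methylene end of an allyl group, with the vinyl part hanging off it untouched. In the product `[H]/N=[C:9](/[C-:3]=[NH2+:5])[CH2:7]C=C` the allyl group has moved over by one carbon. C7-C3 breaks and C7-C9 forms. C3 is then drawn with a negative formal charge and N5 with a positive one. The three reacting carbons C3, C7 and C9 make up a ring of three atoms at the transition state.

What would one expect from the drawings alone? The forecaster reasoned that the allyl group would bridge the two carbons during the shift and keep some bonding to both. It argued that C9 would accept the migrating carbon only once C3 had released it, so the old bond should go ahead of the new one. The forecaster pictured a single saddle point with no intermediate on the way. The forecaster judged the product to be a costly carbene-like species, so the transition state should look like the product. For the height, the forecaster thought the cost of making that species should be topped by the cost of the bridged migration itself, and it reasoned that an allyl group should migrate more easily than a plain alkyl group.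

Now along the path. Two conventions are needed: unless something else is named, an energy here is an electronic energy at B3LYP-D3(BJ)/def2-SVP in the gas phase, and a barrier is counted from the minimum at the reactant end of the path, and the bond orders are of Wiberg's kind, in the IAO basis.

The place to look is the triangle, and in particular the two distances from C7. Where the bond changes set in, at 1% of the stretch of the path in which the bonds change the electronic energy at B3LYP-D3(BJ)/def2-SVP in the gas phase is 15.7 kcal/mol above the minimum at the reactant end of the path, with C7-C9 at 2.26 Å (bond order 0.04), C7-C3 at 1.57 Å (0.89).

Next, watch the same two distances near the top of the profile. There, at 49% of that stretch the energy is 48.6 kcal/mol, with C7-C9 at 2.06 Å (bond order 0.33), C7-C3 at 2.08 Å (0.38).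

Where is the saddle point itself? The calculation finds that the transition state lies at 52% of the stretch of the path in which the bonds change. On its position, the blind forecast that the transition state would be late does not hold: judged by how far the bond changes have come, the transition state is central.

How is the migrating carbon shared there? According to the calculation, at the transition state, C7-C9 is less advanced than C7-C3. The midpoints of the two changes are also given: C7-C3 reaches half of its change at 41% of the stretch of the path in which the bonds change, and C7-C9 reaches half of its change at 60% of that stretch. On the sequence, the blind forecast that C7-C3 would change before C7-C9 along the path has the numbers leaning in its favour: they put C7-C3 ahead, though not by enough on every measure for a firm call. On the number of stages, the forecast that the path would run in one stage holds: along the path the bonds change in one stage.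

That leaves the height of the climb. The calculation gives a barrier of 48.9 kcal/mol in electronic energy above the minimum at the reactant end of the path at B3LYP-D3(BJ)/def2-SVP in the gas phase. On the same geometries the second method gives a barrier of 52.5 kcal/mol in electronic energy above the minimum at the reactant end of the path at ωB97M-V/def2-TZVP//B3LYP-D3(BJ)/def2-SVP in the gas phase. As for the height, the blind forecast of 48.0 kcal/mol for the barrier in electronic energy above the minimum at the reactant end of the path at B3LYP-D3(BJ)/def2-SVP in the gas phase came out 0.9 kcal/mol too low, which counts as a hit.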